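`COc1cccc([N+:3]([CH-:9][CH:6]=[CH2:5])=[CH2:7])c1`

Which number is "the barrier" of this ring closure, when I keep seeing several?

Start with the bonds C7-C5, N3-C7, C6-C5 and C9-C6 in the reaction as drawn, `COc1cccc([N+:3]([CH-:9][CH:6]=[CH2:5])=[CH2:7])c1>>COc1cccc([N:3]2[CH:9]=[CH:6][CH2:5][CH2:7]2)c1`. C7-C5 forms, and it joins the two ends of the chain. N3-C7 drops to a single bond. C6-C5 drops to a single bond as well. C9-C6 rises to a double bond. The reactant carries a positive charge on N3 and a negative one on C9, and the product carries neither. N3 holds the aryl ring in both structures, and the methoxy group stays on that ring. The product contains a five-membered ring.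

The step drawn here, read from left to right, is a 1,5-electrocyclisation of a C-vinyl azomethine ylide.

Now to your question. A barrier is a difference between two energies: the saddle point and a zero. So how high is the climb to this saddle point? From which point is it counted? And what becomes of the number when the same geometries go to other levels?

Let us fix the terms before any number: energies are given in electronic energy at ωB97M-V/def2-TZVP//B3LYP-D3(BJ)/def2-SVP in the gas phase, unless something else is named, and a barrier is counted from the reactant at its lowest located minimum. On that footing, the ring closure faces a 7.7 kcal/mol barrier in electronic energy above the reactant at its lowest located minimum at ωB97M-V/def2-TZVP//B3LYP-D3(BJ)/def2-SVP in the gas phase.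

Next comes the zero. Another starting point lies on the path itself. With it, the same saddle point carries an 8.2 kcal/mol barrier in electronic energy above the minimum at the reactant end of the path at ωB97M-V/def2-TZVP//B3LYP-D3(BJ)/def2-SVP in the gas phase.

Now keep the structures as they are and change the method of the energy alone. On the geometries optimised at B3LYP-D3(BJ)/def2-SVP, the saddle point's and those of the minima on both sides, the barrier in electronic energy above the reactant at its lowest located minimum in the gas phase comes to 9.4 kcal/mol at B3LYP-D3(BJ)/def2-SVP, 8.4 kcal/mol at M06-2X/6-31G(d), 9.2 kcal/mol at M06-2X/def2-TZVP, 8.3 kcal/mol at PBE0-D3(BJ)/def2-SVP and 7.7 kcal/mol at ωB97M-V/def2-TZVP. Each of these can be compared with the level that supplied the geometries. For one pair, in electronic energy in the gas phase, the change from B3LYP-D3(BJ)/def2-SVP to M06-2X/def2-TZVP//B3LYP-D3(BJ)/def2-SVP moves the barrier, counted from the reactant at its lowest located minimum, by 0.2 kcal/mol, which counts as about the same. For another pair, in electronic energy in the gas phase, the change from B3LYP-D3(BJ)/def2-SVP to PBE0-D3(BJ)/def2-SVP//B3LYP-D3(BJ)/def2-SVP lowers the barrier, counted from the reactant at its lowest located minimum, by 1.1 kcal/mol.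

Where does the step lead, once C7-C5 has formed? The step has a -48.5 kcal/mol reaction energy in electronic energy between the minima at the two ends of the path at ωB97M-V/def2-TZVP//B3LYP-D3(BJ)/def2-SVP in the gas phase. The path shows a -43.0 kcal/mol reaction energy in electronic energy between the minima at the two ends of the path at B3LYP-D3(BJ)/def2-SVP in the gas phase.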